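`FC(F)(F)c1cc(C(F)(F)F)cc(c1)CO[CH2:5][C@@:9]1([c:6]2ccccc2)[CH2:4][CH2:8][C@@H:2]([CH2:3][CH2:7]1)[NH:10][CH2:1]C`

Every bond stays in place across this step, every atom keeps its neighbours, and the configurations at C2 and C9 stay as drawn at start and end: `FC(F)(F)c1cc(C(F)(F)F)cc(c1)CO[CH2:5][C@@:9]1([c:6]2ccccc2)[CH2:4][CH2:8][C@@H:2]([CH2:3][CH2:7]1)[NH:10][CH2:1]C`. The source of coordinates and energies is OrbMol v2, a neural network potential. We begin with the atoms C2, C3, C7, C9, C4 and C8, which close a ring of carbons, and that ring is where we look. The step is a cyclohexane ring passing out of its chair. On C2 hangs N10, a secondary amine whose other arm is the ethyl group ending through C1. C9 is quaternary and carries two arms. C5 is a methylene that leads through oxygen to a benzyl group with a pair of trifluoromethyl groups on its aromatic ring, and C6 is the first carbon of a phenyl group. C2 and C9 face each other across the ring, with C3 and C7 along one side and C8 and C4 along the other.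

We put the open questions on the board. Which groups stand axial in the chair we begin from, and which point outward? Where does the ring go when it leaves? How puckered is it at the top? Do the arms on C2 and C9 stay put or turn along? What does the trip cost?

N10 on C2 is equatorial, C5 on C9 is equatorial and C6 on C9 is axial in the starting chair. Whether this chair is the lower of the two was not computed. We now follow the ring along its path. A chair lies at the start and a twist-boat at the end. The ring's puckering amplitude reads 0.60 Å at the top, against 0.58 Å in the chair and 0.80 Å in the twist-boat. We next watch the arms. N10-C2 turns as well on the way. The group joined through C9-C6 turns as well. With the path traced, we turn to the energies. Gas-phase electronic energy is meant, measured from the starting form. The ring pays a climb of 14.0 kcal/mol to the saddle point. One initial conformer underlies the barrier. The end lies 3.6 kcal/mol above the start. We write 10.4 kcal/mol for the reverse step beside it. The potential imitates ωB97M-V in def2-TZVPD. Our board now holds this chair, this saddle point and this twist-boat. Other ways out of this chair, and the other chair, were not computed.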